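The forecaster had the drawn reaction in front of it, `CC(C)[C:7]#[N+:1][O-:6].C[C:9]#[C:4]Br>>CC(C)[c:7]1[n:1][o:6][c:4](Br)[c:9]1C`, along with the bonds that change, the level, the medium and the question asked. It had no number of the calculation. The step drawn here, read from left to right, is a 1,3-dipolar cycloaddition of a nitrile oxide to an alkyne. Partner A is `CC(C)[C:7]#[N+:1][O-:6]`, which bears N1, O6 and C7, and partner B is `C[C:9]#[C:4]Br`, which bears C4 and C9. In the drawing, C7 bears an isopropyl group, C9 a methyl group and C4 a bromine atom. Two bonds form, C7-C9 and O6-C4, and they close a ring of five atoms that also holds N1.

The forecaster reasoned that the distortion of both partners toward the bent shapes of the ring would set the barrier, along with any orbital mismatch that remained. It thought the alkyne would be somewhat stiff to bend. It expected the isopropyl and methyl groups to push the barrier up a little because both would bear on the same forming bond. From these costs the forecaster inferred a barrier above the complex of the two partners. It reasoned that O6 and C4 would make an electronically favourable pair, but that the carbon contact would run further along. The forecaster expected C7-C9 to be noticeably shorter than O6-C4 because the carbon end of the dipole should overlap better with the alkyne pi system. It also expected a strongly exothermic ring closure to bring an early transition state, with both forming bonds still long and the alkyne only slightly bent.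

The calculation locates a saddle point with a single imaginary frequency of 418i cm-1. How long are the two forming contacts there? The optimised structure has C7-C9 at 2.28 Å at the transition state, and the forecast of 2.15 Å for C7-C9 is 0.13 Å shorter than the calculated value and counts as a hit. The oxygen side of the ring has O6-C4 at 2.32 Å, and the forecast of 2.40 Å for O6-C4 is 0.08 Å longer than the calculated value and counts as a hit. The finished ring has C7-C9 at 1.44 Å at the product end of the path and O6-C4 at 1.34 Å.

Bond orders are Wiberg bond orders in the IAO basis and charges are IAO charges, at B3LYP-D3(BJ)/def2-SVP. How far have the bonds changed at the saddle point? The transition state carries C7-C9 with a bond order of 0.24 at the transition state and O6-C4 with a bond order of 0.19. The bonds within the two partners appear as N1-O6 with a bond order of 1.42, C7-N1 with a bond order of 2.14 and C9-C4 with a bond order of 2.52. C7-C9 has covered 20% of the way to its product bond order, and O6-C4 has covered 17% of the way to its product bond order. The two forming bonds have made 19% of their change in bond order on average. The blind forecast that the transition state would be early holds: this is an early transition state. C7-C9 and O6-C4 are about equally far along at the transition state, with a synchronicity of 0.91 at the transition state. C7-C9 makes up 61% of the stretching of the two forming bonds in the imaginary mode, and O6-C4 makes up 39% of the stretching of the two forming bonds in the imaginary mode. Along the path the bonds change in one stage.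

What does it cost to reach this geometry? Here the level is ωB97X-D/def2-TZVP//B3LYP-D3(BJ)/def2-SVP in the gas phase, energies are told in electronic energy with zero-point energy and a barrier is measured from the complex of the two partners, save where something else is named. The electronic distortion energy of partner B at B3LYP-D3(BJ)/def2-SVP in the gas phase, 10.0 kcal/mol, is smaller than that of partner A, 15.5 kcal/mol. Next comes an electronic interaction energy of -11.6 kcal/mol between the two distorted partners at the transition state at B3LYP-D3(BJ)/def2-SVP in the gas phase. On the frontier orbitals, the gap from the HOMO of partner B to the LUMO of partner A at B3LYP-D3(BJ)/def2-SVP, 7.5 eV, is larger than the gap from the HOMO of partner A to the LUMO of partner B at B3LYP-D3(BJ)/def2-SVP, 7.1 eV. Across the whole step the calculation has a reaction energy of -74.9 kcal/mol at ωB97X-D/def2-TZVP//B3LYP-D3(BJ)/def2-SVP in the gas phase, in electronic energy with zero-point energy, between the minima at the two ends of the path.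

And how high is the barrier? With the saddle point and the minima on both sides kept as optimised at B3LYP-D3(BJ)/def2-SVP, the barrier in electronic energy with zero-point energy above the complex of the two partners in the gas phase comes to 18.5 kcal/mol at B3LYP-D3(BJ)/def2-SVP, 21.3 kcal/mol at M06-2X/6-31G(d), 19.8 kcal/mol at PBE0-D3(BJ)/def2-TZVP, 21.9 kcal/mol at ωB97X-D/def2-SVP and 23.6 kcal/mol at ωB97X-D/def2-TZVP. The blind forecast of 15.0 kcal/mol for the barrier in electronic energy with zero-point energy above the complex of the two partners at ωB97X-D/def2-TZVP//B3LYP-D3(BJ)/def2-SVP in the gas phase lies 8.6 kcal/mol under the calculated value.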